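The five-membered ring of the reactant in `C[n:8]1[n:9][c:3](C2OCCO2)[o:7][c:1]1=O>>C[N-:8][N+:9]#[C:3]C1OCCO1.O=[C:1]=[O:7]` bears a methyl group on N8 and, on C3, a dioxolane ring attached through its carbon between the two oxygen atoms. The step drawn here, read from left to right, is a loss of carbon dioxide from a 1,3,4-oxadiazol-2(3H)-one to a nitrile imine. The ring runs through C1, N8, N9, C3 and O7, with a double bond between C3 and N9 and an exocyclic carbonyl oxygen on C1. Two bonds break, C3-O7 and N8-C1, and these two breaks divide the ring into two molecules. The drawing shows no bond between a new pair of atoms on the product side. One product is carbon dioxide, `O=[C:1]=[O:7]`, in which C1 stands between O7 and the former carbonyl oxygen, and C1-O7 rises to a double bond. The other product is the nitrile imine `C[N-:8][N+:9]#[C:3]C1OCCO1`, an open chain in which N8 carries a formal negative charge and N9 a formal positive charge. C3-N9 rises to a triple bond, and C3 then has two neighbours, N9 and the dioxolane carbon. N8 also has two neighbours, N9 and the methyl carbon. The two levels differ in how the energy is computed, not in the structures: the geometries are those of B3LYP-D3(BJ)/def2-SVP; the comparison is of electronic energies in the gas phase; each reaction energy is taken between the separate, relaxed molecules of the two sides. From B3LYP-D3(BJ)/def2-SVP to ωB97M-V/def2-TZVP this step's reaction energy goes from 48.6 kcal/mol to 51.7 kcal/mol: the reaction energy shifts by +3.1 kcal/mol. Among the 111 steps counted for this class, the median shift is +4.0 kcal/mol, with eight of ten between +3.3 kcal/mol and +4.9 kcal/mol; among those counted, this step lies under that span. For a further step of this class, add 4.0 kcal/mol to its reaction energy at B3LYP-D3(BJ)/def2-SVP to estimate the one at ωB97M-V/def2-TZVP, give or take 0.9 kcal/mol, that span's farthest reach from its median; it is the shift's spread that the margin measures: how near either level comes to the true value is another matter. Worked on this step, 48.6 kcal/mol plus 4.0 kcal/mol makes 52.6 kcal/mol, where ωB97M-V/def2-TZVP gives 51.7 kcal/mol, a gap of 0.9 kcal/mol, inside the margin; since the margin is the span's longer side, a step beyond the end nearer the median can still lie inside it.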